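`COc1cccc([C:5]#[N+:3][CH-:1]/[CH:7]=[CH:8]/C)c1`

An aryl ring with a methoxy group sits on C5, a methyl group sits on C8, and C1 and C7 each carry one hydrogen. The step as drawn is `COc1cccc([C:5]#[N+:3][CH-:1]/[CH:7]=[CH:8]/C)c1>>COc1cccc([C:5]2=[N:3][CH:1]=[CH:7][C@@H:8]2C)c1`.

What must change between these two structures? In the reactant, C5 is joined to N3 by a triple bond, N3 bears the formal positive charge and its neighbour C1 the formal negative charge, while C7 and C8 share a double bond. C5-C8 forms, C1-C7 rises to a double bond, N3-C5 drops to a double bond, and C7-C8 drops to a single bond. The drawn product holds a five-membered ring of C5, N3, C1, C7 and C8.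

The step drawn here, read from left to right, is a 1,5-electrocyclisation of a C-vinyl nitrile ylide.

On which structures do the energies rest? The saddle point and the minima on both sides were optimised at B3LYP-D3(BJ)/def2-SVP in the gas phase, and every other level named here is a single point on those structures.

How high is the barrier on this step, and what does the whole step release? Unless something else is named, an energy here is an electronic energy at B3LYP-D3(BJ)/def2-SVP in the gas phase and a barrier is counted from the reactant at its lowest located minimum. The calculation finds a barrier that comes to 12.6 kcal/mol in electronic energy above the reactant at its lowest located minimum at B3LYP-D3(BJ)/def2-SVP in the gas phase. The whole step comes out with a reaction energy of -39.7 kcal/mol in electronic energy between the reactant and the product, each at its lowest located minimum at B3LYP-D3(BJ)/def2-SVP in the gas phase.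

What remains when the dispersion term is dropped and the basis set is kept, as in B3LYP/def2-SVP? That single point yields a barrier that comes to 15.0 kcal/mol in electronic energy above the reactant at its lowest located minimum at B3LYP/def2-SVP//B3LYP-D3(BJ)/def2-SVP in the gas phase. The whole step carries a reaction energy of -36.1 kcal/mol in electronic energy between the reactant and the product, each at its lowest located minimum at B3LYP/def2-SVP//B3LYP-D3(BJ)/def2-SVP in the gas phase. At B3LYP-D3(BJ)/def2-SVP, in electronic energy, the D3(BJ) dispersion term lowers the barrier, counted from the reactant at its lowest located minimum, by 2.4 kcal/mol.

And what happens when the dispersion term stays and the basis set is exchanged, as in B3LYP-D3(BJ)/6-31G(d)? This single point yields a barrier that comes to 11.3 kcal/mol in electronic energy above the reactant at its lowest located minimum at B3LYP-D3(BJ)/6-31G(d)//B3LYP-D3(BJ)/def2-SVP in the gas phase. The whole step carries a reaction energy of -41.9 kcal/mol in electronic energy between the reactant and the product, each at its lowest located minimum at B3LYP-D3(BJ)/6-31G(d)//B3LYP-D3(BJ)/def2-SVP in the gas phase. With B3LYP-D3(BJ)/def2-SVP as the reference, B3LYP-D3(BJ)/6-31G(d)//B3LYP-D3(BJ)/def2-SVP gives a barrier, counted from the reactant at its lowest located minimum, that is 1.3 kcal/mol lower, in electronic energy in the gas phase. Outside that comparison, ωB97M-V/def2-TZVP, which benchmarks usually find more accurate, gives this step a reaction energy of -49.0 kcal/mol on the same geometries. ωB97M-V/def2-TZVP also gives this step a barrier of 9.8 kcal/mol, though there it is not clearly the better level.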